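In `O[CH:2](O)[CH2:9][C:6]1=[N+:3]([CH2-:5])C1>>O[CH:2](O)[CH2:5][N:3]1C[C:6]1=[CH2:9]`, C2 bears two hydroxy groups and one hydrogen and is joined to the methylene carbon C9, which is joined in turn to the ring carbon C6, while C5 is a methylene end on the ring nitrogen N3. The class of this step gathers steps that start from one molecule, drawn from a public data set and recomputed alike, in each of which, as here, a carbon-carbon bond forms, a carbon-carbon bond breaks, a carbon-carbon single bond becomes a double bond and a carbon-nitrogen double bond becomes a single bond. The sorting looks at the changing bonds and at which of them share an atom, at nothing beyond in the molecule; the members hold up to 9 non-hydrogen atoms.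

What does the ring of the reactant, `[CH2-:5][N+:3]1=[C:6]([CH2:9][CH:2](O)O)C1`, hold? Three atoms form it: N3, C6 and one unlabelled methylene carbon, with a carbon-nitrogen double bond inside the ring. C6 carries the side chain through C9, and N3 carries C5 outside the ring. N3 has a formal positive charge and C5 a formal negative charge, which leaves the molecule neutral overall.

Which bonds change between the labelled atoms? C2-C9 breaks and C2-C5 forms, so the carbon with the two hydroxy groups passes from C9 to C5. C6-C9 rises to a double bond.

What is new in the product, `[CH2:9]=[C:6]1C[N:3]1[CH2:5][CH:2](O)O`? The formal charges are gone from N3 and C5, and the three-membered ring holds single bonds alone. C9 is a terminal methylene group on the ring, and C5 links N3 to C2.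

Electronic energies in the gas phase, barriers from the minimum at the reactant end of the path; both levels on geometries from B3LYP-D3(BJ)/def2-SVP. At B3LYP-D3(BJ)/def2-SVP this step's barrier is 56.8 kcal/mol, at ωB97M-V/def2-TZVP 58.0 kcal/mol: a move by +1.2 kcal/mol. Of its class 38 steps are computed alike: for them that move has a median of +0.7 kcal/mol, and eight of ten lie between -3.6 kcal/mol and +3.0 kcal/mol: this step lies inside that span. Here the allowance outweighs the class's median move, +0.7 kcal/mol; for a next step computed alike expect the barrier at ωB97M-V/def2-TZVP within 4.3 kcal/mol of its barrier at B3LYP-D3(BJ)/def2-SVP plus the class's median: it held in eight of ten or more of these steps. If nothing is added, this step's barrier at B3LYP-D3(BJ)/def2-SVP is 1.2 kcal/mol off the one at ωB97M-V/def2-TZVP; the sum with the median, 57.5 kcal/mol, is 0.5 kcal/mol off, within the allowance. This step is one of the 38 steps counted.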